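In `COC[S@@:4](=O)[O:8][CH2:2][C:3]#[CH:9]>>COC[S@:4](=O)([CH:9]=[C:3]=[CH2:2])=[O:8]`, S4 carries a methoxymethyl group and one doubly bonded oxygen, and O8 ties S4 to C2, a methylene carbon next to the triple bond between C3 and the end carbon C9, which bears one hydrogen. The step drawn here, read from left to right, is a [2,3] rearrangement of a propargyl sulfinate to an allenyl sulfone. The three-carbon chain is bound to O8 through C2 on the left and to S4 through C9 on the right. C9-S4 forms and C2-O8 breaks. C3-C2 rises to a double bond, and C9-C3, a triple bond on the left, is a double bond on the right. C3 is the middle carbon of the allene unit, with C9 and the methylene carbon C2 at its ends. O8-S4 rises to a double bond, and S4 ends up with two doubly bonded oxygens, the methoxymethyl group and C9. At the saddle point the reacting atoms form a ring of five atoms. The level is B3LYP-D3(BJ)/def2-SVP throughout, and the kind of energy is electronic; no structure was relaxed in a solvent model: each such model acts on the gas-phase geometries as they are; the zero of every barrier is the reactant at its lowest located minimum. This step's barrier stands at 34.1 kcal/mol in the gas phase and at 32.3 kcal/mol in a conductor-like polarizable continuum model of toluene, a shift of -1.8 kcal/mol with the change of medium. Among the steps counted for the class, 79 in all, the shifts centre on a median of -1.0 kcal/mol, with eight of ten inside -1.6 kcal/mol to -0.7 kcal/mol; this step belongs to those counted and lies below that span. If a further step of this class is in question, its barrier in the gas phase less 1.0 kcal/mol stands for the one in the conductor-like model of toluene, plus or minus 0.6 kcal/mol, the span's greatest distance from the median; the margin takes up the spread of the shift: how near a continuum model comes to a real solvent is another matter; the margin of this class is larger than half of its median shift (0.6 kcal/mol against 1.0 kcal/mol): in eight of ten counted steps the barrier shifts the same way, by -1.6 kcal/mol at one end and -0.7 kcal/mol at the other. For the step at hand, 34.1 kcal/mol less 1.0 kcal/mol gives 33.1 kcal/mol, and the calculation in the conductor-like model of toluene has 32.3 kcal/mol, a distance of 0.8 kcal/mol, outside the margin; with nothing taken off the gap would be 1.8 kcal/mol. Oxidised sulfur needs a larger basis than def2-SVP. With the geometries unchanged, a better level, ωB97M-V/def2-TZVP, gives this step a gas-phase barrier of 27.5 kcal/mol.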